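Put yourselves in the forecaster's chair. It could see the structures, the bonds that change, the level and the medium; it could see no energy, no distance and no charge from the calculation. You start from the same drawing: `C=CC[N+:1](=[CH2:4])[O-:7].Fc1ccc([C:9]#[CH:8])cc1>>C=CC[N:1]1[CH2:4][CH:8]=[C:9](c2ccc(F)cc2)[O:7]1`. As drawn, from left to right, this step is a 1,3-dipolar cycloaddition of a nitrone to an alkyne. Partner A is `C=CC[N+:1](=[CH2:4])[O-:7]`, which bears N1, C4 and O7, and partner B is `[CH:8]#[C:9]c1ccc(F)cc1`, which bears C8 and C9.

What can you read off? In partner A, N1 carries an allyl group, a double bond to the methylene carbon C4 and a single bond to O7. N1 bears the formal positive charge and O7 the formal negative one. In partner B, C8 is the terminal alkyne carbon with its hydrogen, and C9 carries the fluorophenyl ring. On the right of the arrow, C4-C8 and O7-C9 are new, so a five-membered ring of N1, C4, C8, C9 and O7 closes. C4-N1 drops to a single bond, and C8-C9, drawn triple on the left, is drawn double on the right.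

So what would someone armed with only this drawing say about the two new bonds? The forecaster reasoned that C4 should be the end of the dipole with the larger orbital coefficient. It also reasoned that the terminal carbon C8 should be the easier one to reach. The forecaster expected O7-C9 to be the longer contact at the saddle point because C9 would be shielded and conjugated with the ring. It guessed a distance for each contact on those grounds of its own.

And the look of the saddle point? The forecaster judged that both distances would stay well above the final bond lengths. It concluded that the transition state should be early, with a strongly exothermic step needing little bond formation.

How high would the climb be? The forecaster reasoned that alkynes should be poorer partners here than activated alkenes. It expected conjugation with the aryl ring to stabilise partner B at the start, and it expected limited activation from partner A. It assumed that counting from the complex would add the lost association energy.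

Now to the calculation. The path runs in one stage. How long are the two contacts at the top of the pass? The optimised structure has a C4-C8 distance of 2.15 Å at the transition state; the forecast of 2.20 Å for C4-C8 is 0.05 Å longer than the calculated value and counts as a hit. The oxygen end of the ring comes next, with an O7-C9 distance of 2.24 Å. The forecast of 2.40 Å for O7-C9 is 0.16 Å longer than the calculated value.

Where do these two bonds end up? The optimised structures give a C4-C8 distance of 1.51 Å at the product end of the path and an O7-C9 distance of 1.37 Å.

To go past distances you need a measure of bonding, and charges are IAO charges and bond orders are Wiberg bond orders in the IAO basis, at B3LYP-D3(BJ)/def2-SVP. At the saddle point you find C4-C8 with a bond order of 0.37 at the transition state and O7-C9 with a bond order of 0.25. The bonds that were there from the outset come with their own values: C4-N1 with a bond order of 1.39, C8-C9 with a bond order of 2.45 and N1-O7 with a bond order of 1.25.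

Does charge pass between the partners? Partner A has given up 0.04 e of charge at the transition state, and partner B has taken up 0.04 e of charge at the transition state.

How far along is the step, then? C4-C8 has made 36% of its change in bond order at the transition state, and O7-C9 has made 24% of its change in bond order. The two forming bonds have made 30% of their change in bond order on average, with a synchronicity of 0.81 at the transition state. The blind forecast that the transition state would be early holds: the saddle point is early.

That leaves the energies, and here the level is ωB97M-V/def2-TZVP//B3LYP-D3(BJ)/def2-SVP in the gas phase, energies are told in electronic energy and a barrier is measured from the complex of the two partners, save where something else is named. Over the whole step, the calculation assigns a -46.9 kcal/mol reaction energy in electronic energy between the minima at the two ends of the path at ωB97M-V/def2-TZVP//B3LYP-D3(BJ)/def2-SVP in the gas phase.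

And the pass itself? The computed profile has a barrier that comes to 17.8 kcal/mol in electronic energy above the complex of the two partners at ωB97M-V/def2-TZVP//B3LYP-D3(BJ)/def2-SVP in the gas phase. The blind forecast of 18.0 kcal/mol for the barrier in electronic energy above the complex of the two partners at ωB97M-V/def2-TZVP//B3LYP-D3(BJ)/def2-SVP in the gas phase lies 0.2 kcal/mol over the calculated value and counts as a hit.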